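How high is the barrier to turning this amide about its carbon-nitrogen bond? Here is the drawing: `[H]/N=C(\N)c1ccc(OC(=O)c2ccc(/C=[C:5](\[CH3:6])[C:7]([N:1]([CH2:3]C(=O)O)[CH:4]3CCCCC3)=[O:2])cc2)cc1`. The motion is a turn about the carbon-nitrogen bond in a tertiary amide. The moving part is C7-N1, with O2 and C5 on the C7 end and C3 and C4 on the N1 end. O2 is the carbonyl oxygen. C5 is an alkene carbon that bears the methyl C6, and its alkene partner holds a benzene ring. That ring carries an ester, whose oxygen leads to a second benzene ring with an amidine at its far end. All of that long chain rides on the C7 end. On the N1 end, C3 is the methylene of an acetic acid arm and C4 is a carbon of a cyclohexane ring. OrbMol v2 (a neural network potential) provided the energies and coordinates. The drawing shows the groups and their bonds, and it leaves the motion open. Which group holds the side of O2 at each end of the turn? What happens to N1 at the top? Does C7-N1 change in length? Does the alkene stay put against the carbonyl? How do the two ends compare in energy?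

Begin with the neighbours of the carbonyl oxygen. The side of O2 is held by C3 in the form it leaves and by C4 in the form it reaches. Follow the turn through its torsion angles. The torsion angle O2-C7-N1-C3 runs from about 0° through 78° at the transition state to about -160°. At the transition state the dihedral angle O2-C7-N1-C4 comes to -51°; it is about 170° in the form it leaves and about 0° in the form it reaches. Picture the top of the turn from the carbonyl side. At the saddle point C3 and C4 straddle the carbonyl plane and lean toward O2. Now take the atom at the centre of the motion. At the saddle point the sum of the three bond angles at N1 comes to about 340°; it is 359° in the form it leaves and 356° in the form it reaches. The bond lengths carry the story further. In the form it leaves C7-N1 is 1.36 Å, at the saddle point 1.44 Å, in the form it reaches 1.38 Å. C7-O2 is 1.22 Å in the form it leaves, 1.21 Å at the saddle and 1.22 Å in the form it reaches. Then look one bond along from the amide, toward the long chain. C5-C7 turns as well on the way. The departure from flat about C5-C7 passes from about 75° through about 30° in the transition structure to about 50°.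

The energies come last. The scale is gas-phase electronic energy, from the starting minimum, save where noted. The step over the top takes a 16.6 kcal/mol barrier in electronic energy and a barrier of 17.4 kcal/mol in free energy (298 K, one atmosphere, Grimme's treatment of low modes). The barrier rests on one initial conformer. The end minus the start comes to 0.8 kcal/mol in electronic energy, and the two count as level. The free energy of the step at 298 K comes to 1.4 kcal/mol. Just one of the two ways over the top was followed. Keep the drawing beside you when you read these figures. OrbMol v2 mimics ωB97M-V/def2-TZVPD.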